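Put a nitro group in place of one methyl group on the alkene: what does that single swap do to this ring closure?

The methyl member runs as `C1C[N+:2]([O-:4])=[CH:7]C1.C/[CH:1]=[CH:6]/C>>C[C@@H:1]1[C@H:7]2CCC[N:2]2[O:4][C@H:6]1C`. The five-membered ring `C1C[N+:2]([O-:4])=[CH:7]C1` carries the reacting atoms C7, N2 and O4, with a double bond between C7 and N2 and a negatively charged oxygen, O4, on the positively charged nitrogen, N2. The alkene `C/[CH:1]=[CH:6]/C` brings C1 and C6, joined by a double bond, with a methyl group on each. Two bonds form, C7-C1 and O4-C6, and a new ring closes through N2, O4, C6, C1 and C7.

In the nitro member the alkene is `C/[CH:6]=[CH:1]/[N+](=O)[O-]`. The methyl group on C1 has become a nitro group, and the methyl group on C6 stays. The change sits directly on an atom that gains a bond.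

How far does the barrier move? Is C7-C1 the place to look, or does O4-C6 feel the swap as well? Which reacting atoms carry a different charge?

The level is ωB97M-V/def2-TZVP//B3LYP-D3(BJ)/def2-SVP in the gas phase, the energies are given in electronic energy and a barrier is counted from the separated molecules, unless something else is named. Where a member can go endo or exo, its exo transition state is the one taken; the endo paths are not compared here. In the calculation, going from the methyl member to the nitro member lowers the barrier in electronic energy above the separated molecules at ωB97M-V/def2-TZVP//B3LYP-D3(BJ)/def2-SVP in the gas phase by 11.5 kcal/mol, from 15.9 kcal/mol to 4.4 kcal/mol.

Now the transition states of the two members, where the reacting atoms form a ring of five. Bond orders are Wiberg bond orders in the IAO basis and charges are IAO charges, at B3LYP-D3(BJ)/def2-SVP. How far have C7-C1 and O4-C6 come? The mean share of their change in bond order that the two forming bonds have made at the transition state of the methyl member, 40%, and that at the transition state of the nitro member, 42%, are about the same. Placed along the path, the transition state of the methyl member is early, and the transition state of the nitro member is central. How evenly do the two new bonds move? The synchronicity at the transition state of the nitro member, 0.78, is smaller than that at the transition state of the methyl member, 0.94.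

Next the charges on the reacting atoms. C1, the carbon that bears the changed group, shows C1 with a charge of -0.18 e at the transition state of the methyl member and C1 with a charge of -0.20 e at the transition state of the nitro member. At the other end of the alkene, the charge on C6 at the transition state of the nitro member, 0.00 e, is more positive than that at the transition state of the methyl member, -0.06 e. On the oxygen, the charge on O4 at the transition state of the nitro member, -0.39 e, is more positive than that at the transition state of the methyl member, -0.43 e.

Where does the step end? The reaction energy in electronic energy between the separate, relaxed molecules of the two sides at ωB97M-V/def2-TZVP//B3LYP-D3(BJ)/def2-SVP in the gas phase for the methyl member, -34.5 kcal/mol, and that for the nitro member, -34.4 kcal/mol, are about the same. The calculation holds a second pair of barriers: the barrier in electronic energy above the separated molecules at B3LYP-D3(BJ)/def2-SVP in the gas phase for the nitro member, 0.5 kcal/mol, is lower than that for the methyl member, 10.7 kcal/mol.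

One atom remains, C7, the atom that bonds to C1: the charge on C7 at the transition state of the nitro member, 0.00 e, is more positive than that at the transition state of the methyl member, -0.04 e. Does the barrier go with the charge on C7?

In this pair the lower barrier in electronic energy above the separated molecules at ωB97M-V/def2-TZVP//B3LYP-D3(BJ)/def2-SVP in the gas phase goes with the more positive charge on C7 at the transition state.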